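In `C#[C:1][C:9](C)(O)[N:6]=[C:2]=O` the carbon C9 bears four different groups: a methyl group, a hydroxyl group, the ethynyl group through C1, and the isocyanate group through N6. The isocyanate carbon C2 is joined to N6 and to its own oxygen, and it has no bond to C1. In the product `C#[C:1][C:2](=O)/[N:6]=[C:9](\C)O` the ethynyl group stands on C2, which is now a carbonyl carbon between C1 and N6, while C9 keeps its methyl and hydroxyl groups. Read from the drawings, the step is a shift of the ethynyl group from C9 to C2: C2-C1 forms and C9-C1 breaks. In the same step C9-N6 rises to a double bond, and C2-N6 drops to a single bond. The hydroxyl hydrogen stays where it is, and the terminal alkyne is drawn unchanged on both sides.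

At the saddle point the reacting atoms C1, C9, N6 and C2 form a ring of four atoms. The saddle point and the minima on both sides of it were optimised at B3LYP-D3(BJ)/def2-SVP in the gas phase; each further level enters as a single point on those structures.

Two questions are open. How high is the climb for moving an ethynyl group across this small ring? And what does the energy balance between the isocyanate and its rearranged isomer look like?

A convention is needed for what follows: unless something else is named, an energy here is an electronic energy at B3LYP-D3(BJ)/def2-SVP in the gas phase, and a barrier is counted from the minimum at the reactant end of the path. For the climb itself, the geometry's own level gives a barrier of 53.6 kcal/mol in electronic energy above the minimum at the reactant end of the path at B3LYP-D3(BJ)/def2-SVP in the gas phase. The balance between the two ends of the path comes out as a reaction energy of -3.5 kcal/mol in electronic energy between the minima at the two ends of the path at B3LYP-D3(BJ)/def2-SVP in the gas phase.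

The next level in turn yields a barrier of 57.3 kcal/mol in electronic energy above the minimum at the reactant end of the path at M06-2X/def2-TZVP//B3LYP-D3(BJ)/def2-SVP in the gas phase. Set against the geometry's own level, going from B3LYP-D3(BJ)/def2-SVP to M06-2X/def2-TZVP//B3LYP-D3(BJ)/def2-SVP, in electronic energy in the gas phase, raises the barrier, counted from the minimum at the reactant end of the path, by 3.6 kcal/mol. For the two isomers this level has a reaction energy of -0.7 kcal/mol in electronic energy between the minima at the two ends of the path at M06-2X/def2-TZVP//B3LYP-D3(BJ)/def2-SVP in the gas phase.

The remaining level returns a barrier of 55.0 kcal/mol in electronic energy above the minimum at the reactant end of the path at ωB97M-V/def2-TZVP//B3LYP-D3(BJ)/def2-SVP in the gas phase, and beside it stands a reaction energy of -1.9 kcal/mol in electronic energy between the minima at the two ends of the path at ωB97M-V/def2-TZVP//B3LYP-D3(BJ)/def2-SVP in the gas phase. For this one saddle point, going from B3LYP-D3(BJ)/def2-SVP to ωB97M-V/def2-TZVP//B3LYP-D3(BJ)/def2-SVP, in electronic energy in the gas phase, raises the barrier, counted from the minimum at the reactant end of the path, by 1.3 kcal/mol.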